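The structures come first: `CCC(=O)[C:10](=[O:6])[CH:7]=[C:3]=[O:4].C[C:1](C(F)(F)F)=[O:8]>>CCC(=O)[C:10]1=[CH:7][C:3](=[O:4])[O:8][C@:1](C)(C(F)(F)F)[O:6]1`. On the left, C3 is the ketene carbon, double-bonded to both O4 and C7. C7 carries one hydrogen and is joined to C10, a ketone carbon bearing O6. C10 also bears a further carbonyl group, which ends in an ethyl group. In the other molecule the carbonyl carbon C1 is double-bonded to O8 and bears a methyl group and a trifluoromethyl group.

Reading across the arrow, O6-C1 and C3-O8 are the two bonds that form. A ring of six atoms closes through C10, C7, C3, O8, C1 and O6: four of them come from the ketene and two from the other molecule. In the product, C10-C7 has risen to a double bond, while O6-C10, C7-C3 and C1-O8 have each dropped to a single bond. As drawn, from left to right, this step is a [4+2] cycloaddition of an alpha-oxoketene with a carbonyl compound to a 1,3-dioxin-4-one.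

The saddle point and the minima on both sides were optimised at B3LYP-D3(BJ)/def2-SVP in gas phase, and every other level here is a single point on those geometries. How high does the saddle point stand above the two starting molecules? Energies are given in electronic energy at B3LYP-D3(BJ)/def2-SVP in the gas phase, unless something else is named, and a barrier is counted from the separated molecules. The calculation gives a 0.2 kcal/mol barrier in electronic energy above the separated molecules at B3LYP-D3(BJ)/def2-SVP in the gas phase.

Where do the two sides of the step stand against each other? For the whole step there is a -27.8 kcal/mol reaction energy in electronic energy between the separate, relaxed molecules of the two sides at B3LYP-D3(BJ)/def2-SVP in the gas phase.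

What happens to the count when it starts from the two molecules lying together? The step then has an 8.1 kcal/mol barrier in electronic energy above the complex of the two partners at B3LYP-D3(BJ)/def2-SVP in the gas phase. Counted from the complex of the two partners the barrier in electronic energy at B3LYP-D3(BJ)/def2-SVP in the gas phase is 7.9 kcal/mol higher than counted from the separated molecules. Keep basis-set superposition in mind: with a double-zeta basis, partners that sit close use each other's basis functions, so the complex and the saddle point both come out a few kcal/mol too low relative to the separated molecules.

What does a change of basis set alone give on these geometries? The saddle point now comes with a 5.8 kcal/mol barrier in electronic energy above the separated molecules at B3LYP-D3(BJ)/def2-TZVP//B3LYP-D3(BJ)/def2-SVP in the gas phase. For the two sides there is a -18.5 kcal/mol reaction energy in electronic energy between the separate, relaxed molecules of the two sides at B3LYP-D3(BJ)/def2-TZVP//B3LYP-D3(BJ)/def2-SVP in the gas phase. Set against B3LYP-D3(BJ)/def2-SVP, B3LYP-D3(BJ)/def2-TZVP//B3LYP-D3(BJ)/def2-SVP raises the barrier, counted from the separated molecules, by 5.6 kcal/mol, both in electronic energy in the gas phase.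

One level remains open, with another functional and another basis set. What does it give for the same structures? Here the step has a 7.5 kcal/mol barrier in electronic energy above the separated molecules at ωB97X-D/6-311+G(d,p)//B3LYP-D3(BJ)/def2-SVP in the gas phase. Its two sides are separated by a -22.5 kcal/mol reaction energy in electronic energy between the separate, relaxed molecules of the two sides at ωB97X-D/6-311+G(d,p)//B3LYP-D3(BJ)/def2-SVP in the gas phase. Set against B3LYP-D3(BJ)/def2-SVP, ωB97X-D/6-311+G(d,p)//B3LYP-D3(BJ)/def2-SVP raises the barrier, counted from the separated molecules, by 7.3 kcal/mol, both in electronic energy in the gas phase.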